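The reactant `CC(=O)c1ccc([CH2:4][CH2:3][O:1][CH:2]=[O:6])cc1` is a formate ester on a two-carbon chain. Its benzene ring carries an acetyl group at one position and, para to it, the chain carbon C4. C4 is the benzylic carbon: it bears the ring, one unnamed hydrogen and H4. Next to it stands C3, a methylene carbon that bears O1. O1 is the ester oxygen and links C3 to the formyl carbon C2, which bears its own hydrogen and the carbonyl oxygen O6. The acetyl group lies outside the reacting atoms, and so does the ring.

The reaction as drawn is `CC(=O)c1ccc([CH2:4][CH2:3][O:1][CH:2]=[O:6])cc1>>CC(=O)c1ccc([CH:4]=[CH2:3])cc1.[O:1]=[CH:2][OH:6]`.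

The step drawn here, read from left to right, is an ester pyrolysis (syn elimination of an acid from a carboxylic or carbonic ester).

Which bonds break, and which one forms? The H4-C4 bond breaks and the C3-O1 bond breaks. One new sigma bond appears, H4-O6, and it places H4 on the carbonyl oxygen of the ester. At the transition state the reacting atoms form a ring of six atoms: C4, C3, O1, C2, O6 and H4.

What becomes of the two fragments? On the carbon side, C4-C3 rises to a double bond. The new vinyl group stands on the ring of `[CH2:3]=[CH:4]c1ccc(C(C)=O)cc1`, para to the acetyl group. On the oxygen side, O1-C2 rises to a double bond and C2-O6 drops to a single bond. The former ester oxygen O1 is now the carbonyl oxygen, and O6 is a hydroxyl oxygen bearing the former H4, in formic acid, `O=CO`.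

Electronic energies in the gas phase, barriers from the reactant at its lowest located minimum; both levels on geometries from B3LYP-D3(BJ)/def2-SVP.

This step's barrier reads 45.0 kcal/mol at B3LYP-D3(BJ)/def2-SVP and 45.0 kcal/mol at B3LYP-D3(BJ)/def2-TZVP, a move by 0.0 kcal/mol. Its class, 151 steps computed alike, has a median of -1.1 kcal/mol for that change, with eight of ten from -1.7 kcal/mol to 0.0 kcal/mol: this step lies at the upper edge of that span. What to allow for on a next step of this class computed alike: 1.1 kcal/mol around the barrier at B3LYP-D3(BJ)/def2-SVP with the class's median added, as in eight of ten or more of these steps. For this step the sum is 43.9 kcal/mol and the barrier at B3LYP-D3(BJ)/def2-TZVP 45.0 kcal/mol: 1.1 kcal/mol apart, within the allowance; with nothing added the two barriers lie 0.0 kcal/mol apart; this step is one of the 151 steps counted.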